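What is the first structure, as drawn? It is `C=C(N)N/C=N/O`, an open chain with no ring, written with labels as `O/[N:5]=[CH:8]/[NH:2][C:4]([NH2:6])=[CH2:1]`. C4 is the branching carbon: it is doubly bonded to the methylene carbon C1, it bears the amino nitrogen N6, and it is singly bonded to N2. N2 carries one hydrogen and is bonded on its other side to C8. C8 carries one hydrogen and is doubly bonded to N5, and N5 bears a hydroxyl group.

What is a label worth from one step to the next, and what differs between the two ends of the chain of steps? Our convention, and no finding, settles which of several like atoms carries a label into the next step; apart from that an atom keeps its label through the whole chain. From the first structure to the last, by the labels: C1-C8, N6-C8 and C4-N5 are there at the end and were not at the start; C8-N2 and C4-N6 were there at the start and are not at the end.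

Which bonds change in the first step? In step 1 C1-C8 forms and C8-N2 breaks. In the reactant C8 is bonded to N2; in the product it is bonded to C1. Beside these two changes, C1-C4 drops to a single bond and C4-N2 rises to a double bond.

What molecule does that give? It gives `[H]/N=C(\N)C/C=N/O`, with labels `[H]/[N:2]=[C:4](\[NH2:6])[CH2:1]/[CH:8]=[N:5]/O`. C1 is now a methylene group that stands between C4 and C8. N2 carries one hydrogen, is doubly bonded to C4 and has no other heavy atom as a neighbour. N6 is an amino group on C4. C8 is doubly bonded to N5, which bears the hydroxyl group. The molecule is an open chain, as drawn.

How high is the barrier of this step? All energies here are electronic energies, without zero-point or thermal corrections, at B3LYP-D3/TZVP in the gas phase; a barrier counts from the molecule before its step, optimised on its own. A trained classifier tied each saddle point to its reaction in the RGD1 data set, which reports no path followed from any of them at a DFT level; the energies, at B3LYP-D3/TZVP, are the set's own; bond orders and charges are ours, at B3LYP-D3(BJ)/def2-SVP on its geometries. The data set lists step 1 in the opposite direction: there the side told here as the reactant is listed as the product, and the barrier told here is counted from the data set's own energies of the saddle point and of that side. The calculation finds a barrier of 56.8 kcal/mol for step 1. The product side comes with a reaction energy of -9.4 kcal/mol for step 1.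

What does the saddle point of the first step look like? The reacting atoms C1, C4, N2 and C8 form a ring of four atoms there. On the measures used: charges are IAO charges and bond orders are Wiberg bond orders in the IAO basis, at B3LYP-D3(BJ)/def2-SVP on the data set's geometries. The two bonds to C8 stand as C8-N2 at 1.57 Å and C1-C8 at 1.78 Å at the saddle point of step 1. Their bond orders come out as C8-N2 with a bond order of 0.77 and C1-C8 with a bond order of 0.70. The other two sides of the ring show C1-C4 with a bond order of 1.08 and C4-N2 with a bond order of 1.47.

Which bonds change in the second step? In step 2 N6-C8 and C4-N5 form and C4-N6 breaks. In the reactant N6 is bonded to C4; in the product it is bonded to C8. N5 has C8 and the hydroxyl oxygen as neighbours in the reactant, and it has C4 as a third neighbour in the product. C8-N5 drops to a single bond.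

What molecule does that give? It gives `[H]/N=C1/C[C@H](N)N1O`, with labels `[H]/[N:2]=[C:4]1\[N:5](O)[C@@H:8]([NH2:6])[CH2:1]1`. A ring has closed, and it has four atoms. Its members are C4, N5, C8 and C1. C8 is drawn as a stereocentre: it carries one hydrogen, the amino nitrogen N6, the ring nitrogen N5 and the ring methylene C1. N5 bears the hydroxyl group. N2 stands outside the ring, doubly bonded to C4 and carrying one hydrogen.

How high is the barrier here? The computed result is a barrier of 82.0 kcal/mol for step 2. For the opposite direction there is a reverse barrier of 63.4 kcal/mol for step 2. The product side comes with a reaction energy of 18.6 kcal/mol for step 2.

What does the saddle point of the second step look like? The reacting atoms C4, N6, C8 and N5 form a ring of four atoms there. The three bonds that form or break stand as N6-C8 at 1.54 Å and C4-N5 at 2.24 Å and C4-N6 at 1.82 Å at the saddle point of step 2. Their bond orders come out as N6-C8 with a bond order of 0.86, C4-N5 with a bond order of 0.31 and C4-N6 with a bond order of 0.54. The remaining side of the ring shows C8-N5 with a bond order of 1.12.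

What may be said of the two steps laid end to end? The data set computed each step by itself, as a separate entry. Laying them end to end is our doing: one entry's product is the next entry's reactant, and its energies in the two entries agree within 0.05 kcal/mol. Nothing in the numbers says that a molecule would take this road.

The next two statements concern the molecules on either side of the second barrier: the one in the middle of this road and the one that closes it. The way on from the product of step 1, 82.0 kcal/mol to get over step 2's saddle point, is higher than the way back, 66.2 kcal/mol to get over step 1's. The end of this chain lies 9.2 kcal/mol above the starting molecule.

The remaining statements concern the saddle points and the rises up to them. The highest point of this chain is the saddle point of step 2, 72.6 kcal/mol above the starting molecule. The largest barrier, 82.0 kcal/mol, is step 2's, and no rise to a later saddle point is larger: judged by electronic energy, step 2 is the slowest step of this chain. Step 2's barrier, 82.0 kcal/mol, is counted from the product of step 1, which lies 9.4 kcal/mol below the starting molecule: so the saddle point of step 2 lies 72.6 kcal/mol above the starting molecule.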